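We start at the bond that turns, the single bond joining the aromatic rings. In `[c:3]1(-[n:4]2[c:6](c([N+](=O)[O-])c([n:2]2)C)[CH3:7])[cH:8]c(c(c[c:5]1[F:1])Cl)OCC#C`, compound P, it is N4-C3, which ties a pyrazole nitrogen to a benzene carbon. In `c1c[c:13]([c:16]([cH:14]c1)-[c:17]1[n:15](c2nc(C#CC3(CCCCC3)O)nc(N)c2[n:12]1)[CH3:10])F`, compound Q, it is C17-C16, which ties the imidazole carbon of a purine to a benzene carbon. Each shows the passage of two joined aromatic rings through a common plane. We draw the flanking atoms first, as they decide who meets whom. Next to the axis of compound P, N2 is bare, C6 bears a methyl group, C8 bears a hydrogen and C5 bears a fluorine. Around C17-C16 of compound Q, C13 bears a fluorine, C14 bears a hydrogen, N15 bears a methyl group and N12 is bare. The same cast stands at both axes: a bare nitrogen and a methyl group on the heterocycle, a fluorine and a hydrogen on the benzene ring. What differs is the atom holding the methyl group, a ring carbon in compound P and a ring nitrogen in compound Q, and the heterocycle's axis atom, nitrogen in compound P and carbon in compound Q. The structures and energies were produced by the neural network potential OrbMol v2. Now we take compound P through the plane and follow the atoms on the board. In the flat form of compound P C6 lines up with C8, and N2 with C5. The twist about N4-C3 of compound P is about 55° in the starting form, 1° at the top of the barrier and about 65° in the final form. The torsion angle C6-N4-C3-C5 of compound P is 179° at the top of the barrier. At the top of the barrier, where C6 of compound P meets C8, H7···H8 is down to 1.95 Å. Where N2 of compound P passes C5, N2···F1 closes to 2.55 Å at the top of the barrier. N4-C3 of compound P reads 1.43 Å at the top of the barrier, against 1.42 Å in the starting form and 1.42 Å in the final form. Barriers start from the starting form, as gas-phase electronic energy. On that scale we write down a barrier of 10.4 kcal/mol for compound P. A single starting conformer stands behind each barrier. The end minus the start of compound P is 0.9 kcal/mol, too little to call one the lower. We wipe nothing away and draw compound Q beside it, with the benzene ring turning against the purine. Going through the plane brings N15 of compound Q past C14 and N12 past C13. The pairing on the board repeats itself, methyl side against hydrogen side, bare nitrogen against fluorine side. At the top of the barrier the twist of one ring against the other of compound Q comes to 0°; it is about 50° in the starting form and about 50° in the final form. Where N15 of compound Q passes C14, H10···H14 closes to 2.09 Å at the top of the barrier. Beside the first figure we enter a climb of 4.3 kcal/mol to the saddle point for compound Q. The end minus the start of compound Q comes to 0.0 kcal/mol, and the two count as level. Compound Q passes over a barrier 6.1 kcal/mol lower than that of compound P. We now step back from the axis and look at the whole of each drawing. The molecules differ in more than the groups beside the axis. Compound P carries a nitro group on the pyrazole, and a chlorine and an ether chain ending in a triple bond on the benzene ring; compound Q carries an amino group on the fused pyrimidine ring and an alkyne ending in a cyclohexanol. One way over the top was found in each molecule, and others may exist. Last, we write the origin of these figures in the corner of the board. The potential approximates ωB97M-V/def2-TZVPD.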